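`C[C:9](=[O:3])[N-:7][N+:6]#[C:2]c1cccc(F)c1`

Read from the structures as drawn, C9 carries a methyl group and a doubly bonded O3, while C2 carries a phenyl ring with a fluorine at the meta position: `C[C:9](=[O:3])[N-:7][N+:6]#[C:2]c1cccc(F)c1>>C[c:9]1[o:3][c:2](-c2cccc(F)c2)[n:6][n:7]1`. As drawn, from left to right, this step is a ring closure of an N-acyl nitrile imine to a 1,3,4-oxadiazole. The reactant `C[C:9](=[O:3])[N-:7][N+:6]#[C:2]c1cccc(F)c1` is neutral overall and bears two formal charges, negative on N7 and positive on N6. These two bonded nitrogens link the acyl carbon C9 to C2. The chain from O3 through C9, N7 and N6 to C2 thus has five atoms, with O3 at one end and C2 at the other. C2 is drawn with a triple bond to N6 and a single bond to its aryl group, and the reactant has no bond between C2 and O3. The two ends of the chain are the atoms that become joined: C2-O3 forms. C9-O3 drops to a single bond. N7-C9 rises to a double bond. C2-N6, a triple bond in the reactant, is a double bond in the product with its ring bonds written out singly and doubly. The methyl group stays on C9 and the fluorinated phenyl ring stays on C2. What is new in the product `C[c:9]1[n:7][n:6][c:2](-c2cccc(F)c2)[o:3]1` is a five-membered ring of two carbons, two nitrogens and one oxygen, in which O3 bears C2 and C9 and no atom bears a formal charge.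

Electronic energies in the gas phase, barriers from the reactant at its lowest located minimum; both levels on geometries from B3LYP-D3(BJ)/def2-SVP. From B3LYP/def2-SVP to B3LYP-D3(BJ)/def2-SVP this step's barrier goes from 7.1 kcal/mol to 6.0 kcal/mol: by -1.1 kcal/mol. Over 97 steps of the class, computed alike, that change has a median of -1.1 kcal/mol; its middle eight tenths run from -1.2 kcal/mol to -0.8 kcal/mol: this step lies inside that span. For a next step of this class computed alike: add the class's median to the barrier at B3LYP/def2-SVP and allow for 0.3 kcal/mol: in eight of ten or more of these steps the sum lay that near the barrier at B3LYP-D3(BJ)/def2-SVP. On this step itself 7.1 kcal/mol with the median added gives 6.0 kcal/mol, 0.0 kcal/mol from the 6.0 kcal/mol at B3LYP-D3(BJ)/def2-SVP: within that allowance; taken as it is, the barrier at B3LYP/def2-SVP misses that at B3LYP-D3(BJ)/def2-SVP by 1.1 kcal/mol; this step is itself among the 97 steps counted.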